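Which bonds have to be made and broken in `[CH2:8]=[S+:7][O-:5].C[C:9](C)=[CH:3]c1cccnc1>>C[C:9]1(C)[CH2:8][S:7][O:5][C@H:3]1c1cccnc1`? Two bonds form: C8-C9 joins the methylene carbon of the sulfine to the alkene carbon that carries the two methyl groups, and O5-C3 joins the oxygen to the alkene carbon that carries the pyridine ring. Nothing breaks outright, you see: C8-S7 drops to a single bond, and so does C9-C3. What do you end up with? The product holds a five-membered ring of C9, C8, S7, O5 and C3. As drawn, from left to right, this step is a 1,3-dipolar cycloaddition of a sulfine (a thiocarbonyl oxide) to an alkene.

Where does the saddle point come from? The saddle point and the minima on both sides were optimised at B3LYP-D3(BJ)/def2-SVP, and at the saddle point the reacting atoms form a ring of five atoms, endo in shape. Every other level in this case is a single point on those geometries. That leaves you three open questions. How high is the barrier at each level? What does the reaction energy come to? And how far does each barrier lie from the one at the geometry's own level?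

Start with that own level. The level is B3LYP-D3(BJ)/def2-SVP in the gas phase and the energies are given in electronic energy, unless something else is named; a barrier is counted from the separated molecules. The calculation puts the step at a 10.5 kcal/mol barrier in electronic energy above the separated molecules at B3LYP-D3(BJ)/def2-SVP in the gas phase. Across the whole step you then have a reaction energy in electronic energy between the separate, relaxed molecules of the two sides at B3LYP-D3(BJ)/def2-SVP in the gas phase that comes to -43.8 kcal/mol.

Now take B3LYP/6-31G(d). Its single point yields a 21.7 kcal/mol barrier in electronic energy above the separated molecules at B3LYP/6-31G(d)//B3LYP-D3(BJ)/def2-SVP in the gas phase. And the shift? In electronic energy in the gas phase, the change from B3LYP-D3(BJ)/def2-SVP to B3LYP/6-31G(d)//B3LYP-D3(BJ)/def2-SVP raises the barrier, counted from the separated molecules, by 11.1 kcal/mol. For the whole step, you read a reaction energy in electronic energy between the separate, relaxed molecules of the two sides at B3LYP/6-31G(d)//B3LYP-D3(BJ)/def2-SVP in the gas phase that comes to -33.4 kcal/mol.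

What about M06-2X/6-311+G(d,p)? Here the step stands at a 16.1 kcal/mol barrier in electronic energy above the separated molecules at M06-2X/6-311+G(d,p)//B3LYP-D3(BJ)/def2-SVP in the gas phase. The shift is plain: in electronic energy in the gas phase, the change from B3LYP-D3(BJ)/def2-SVP to M06-2X/6-311+G(d,p)//B3LYP-D3(BJ)/def2-SVP raises the barrier, counted from the separated molecules, by 5.6 kcal/mol. Beside it stands a reaction energy in electronic energy between the separate, relaxed molecules of the two sides at M06-2X/6-311+G(d,p)//B3LYP-D3(BJ)/def2-SVP in the gas phase that comes to -48.8 kcal/mol.

The remaining level is ωB97X-D/def2-TZVP. Its single point comes out as a 24.5 kcal/mol barrier in electronic energy above the separated molecules at ωB97X-D/def2-TZVP//B3LYP-D3(BJ)/def2-SVP in the gas phase. How large is the shift this time? In electronic energy in the gas phase, the change from B3LYP-D3(BJ)/def2-SVP to ωB97X-D/def2-TZVP//B3LYP-D3(BJ)/def2-SVP raises the barrier, counted from the separated molecules, by 14.0 kcal/mol. For the whole step, the calculation closes with a reaction energy in electronic energy between the separate, relaxed molecules of the two sides at ωB97X-D/def2-TZVP//B3LYP-D3(BJ)/def2-SVP in the gas phase that comes to -31.9 kcal/mol.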